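In the alkene `C=C(C)C`, written with labels as `C[C:7](C)=[CH2:1]`, C7 carries two methyl groups, and its neighbour C1 is an unsubstituted methylene end. In the partner `O=[C:3]=[CH:6][OH:8]`, C3 is the central carbon of a cumulated unit, doubly bonded to an unlabelled oxygen on one side and to C6 on the other. C6 bears the hydroxyl group made of O8 and H8. The product `C[C:7](C)([CH3:1])[C:3](=O)[CH:6]=[O:8]` shows what must happen. C7-C3 forms and joins the two molecules. C1-H8 forms and turns the methylene end into a third methyl group on C7. O8-H8 breaks. C6-O8 rises to a double bond, C3-C6 drops to a single bond, and C7-C1 drops to a single bond. The six reacting atoms C1, C7, C3, C6, O8 and H8 make up the ring of the transition state.

From the structures alone the forecaster reasoned that positive charge building at C7 would be tertiary and stabilized by the two methyl groups. It reasoned that the hydroxyl hydrogen should be unusually acidic, because negative charge left on O8 could spread through the cumulated fragment. The forecaster expected the hydrogen transfer to C1 to run in front, with the carbon-carbon bond expected to form mainly beyond the saddle. The forecaster pictured both events within one continuous descent, and it expected a single saddle with no intermediate. The saddle was expected to be central overall. The forecaster argued that the buffered charge separation should keep the barrier moderate.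

Two conventions are needed for following the path. For the energies, the level is B3LYP-D3(BJ)/def2-SVP in the gas phase and the energies are given in electronic energy, unless something else is named; a barrier is counted from the complex of the two partners. For the bonds, the bond orders are of Wiberg's kind, in the IAO basis.

The place to look on the way up is H8 between its two partners, O8 and C1, with the gap between C7 and C3 beside it: at 26% of the stretch of the path in which the bonds change the electronic energy at B3LYP-D3(BJ)/def2-SVP in the gas phase is 20.8 kcal/mol above the complex of the two partners, with C1-H8 at 1.31 Å (bond order 0.49), C7-C3 at 2.56 Å (0.17), O8-H8 at 1.28 Å (0.39). As to the saddle itself, the transition state lies at 27% of the stretch of the path in which the bonds change. On its position: the blind forecast that the transition state would be central holds: judged by how far the bond changes have come, the transition state is central.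

The climb comes out as a barrier of 21.0 kcal/mol in electronic energy above the complex of the two partners at B3LYP-D3(BJ)/def2-SVP in the gas phase. On the same geometries the calculation gives a barrier of 29.3 kcal/mol in electronic energy above the complex of the two partners at ωB97M-V/def2-TZVP//B3LYP-D3(BJ)/def2-SVP in the gas phase. On the height: the blind forecast of 24.0 kcal/mol for the barrier in electronic energy above the complex of the two partners at B3LYP-D3(BJ)/def2-SVP in the gas phase came out 3.0 kcal/mol too high.

Beyond the saddle the bond to watch is the link between the two molecules, and what remains between H8 and O8: at 76% of the stretch of the path in which the bonds change the electronic energy at B3LYP-D3(BJ)/def2-SVP in the gas phase is -2.0 kcal/mol above the complex of the two partners, with C1-H8 at 1.09 Å (bond order 0.91), C7-C3 at 1.97 Å (0.67), O8-H8 at 1.90 Å (0.04).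

What remains is the question whether the bonds change as one or in sequence. For the hydrogen and the carbon-carbon link, C1-H8 reaches half of its change at 26% of the stretch of the path in which the bonds change, whereas C7-C3 reaches half of its change at 56% of that stretch. On the sequence: the blind forecast that C1-H8 would change before C7-C3 along the path holds: along the path C7-C3 lags behind C1-H8. On the shape of the path: the forecast that the path would run in one stage holds: along the path the bonds change in one stage.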